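In `[CH:7]#[N+:3][NH-:2].c1ccc([C:8]#[CH:1])nc1>>c1ccc(-[c:8]2[nH:2][n:3][cH:7][cH:1]2)nc1` the bonds to be made are C7-C1 and N2-C8. C7-N3 and C1-C8 are triple bonds as drawn in the reactants and ring bonds as drawn in the product. As drawn, from left to right, this step is a 1,3-dipolar cycloaddition of a nitrile imine to an alkyne. The nitrile imine `[CH:7]#[N+:3][NH-:2]` is a chain of three heavy atoms, C7, N3 and N2. C7 is its carbon end and bears one hydrogen; it is joined by a triple bond to N3, which carries a formal positive charge. N3 is joined by a single bond to N2, which bears one hydrogen and carries a formal negative charge. No substituent beyond these hydrogens stands on the chain. The alkyne `[CH:1]#[C:8]c1ccccn1` has the triple bond C1-C8. C1 is the terminal carbon and bears one hydrogen. C8 is the inner carbon and bears a six-membered pyridine ring, attached through the ring carbon next to the ring nitrogen. None of the atoms of that ring carries a label. The drawn product pairs the ends: C7 joins the terminal carbon C1, and N2 joins C8, the carbon with the pyridine ring. At the saddle point the reacting atoms form a ring of five atoms. The product `c1ccc(-[c:8]2[cH:1][cH:7][n:3][nH:2]2)nc1` has a new five-membered pyrazole ring, closed by C7-C1 and N2-C8, with the formal charges gone: N2 keeps its hydrogen and now bears C8 as well, C8 bears the pyridine ring, and C7 and C1 each keep one hydrogen. Both barriers are electronic energies in the gas phase, counted from the separated molecules, on geometries from B3LYP-D3(BJ)/def2-SVP. The barrier of this step: 8.7 kcal/mol at B3LYP/def2-SVP; 3.4 kcal/mol at B3LYP-D3(BJ)/def2-SVP; the move, -5.3 kcal/mol. The class's own record, 103 steps computed alike: a median move of -5.8 kcal/mol, eight of ten from -7.5 kcal/mol to -4.8 kcal/mol: this step lies inside that span. For a next step of this class computed alike: add the class's median to the barrier at B3LYP/def2-SVP and allow for 1.7 kcal/mol: so near the sum came to the barrier at B3LYP-D3(BJ)/def2-SVP in eight of ten or more of these steps. Held against this step: the sum, 2.9 kcal/mol, lies 0.5 kcal/mol from the barrier at B3LYP-D3(BJ)/def2-SVP, 3.4 kcal/mol: inside the allowance.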